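I start with the drawing and the groups on the reacting atoms: `CC(=O)[CH:2]=[N+:7]=[N-:6].COC(=O)C[C:3]#[CH:4]>>COC(=O)C[C:3]1=[CH:4][N:6]=[N:7][C@H:2]1C(C)=O` C2 carries one hydrogen and a carbonyl group with a methyl group on it. C2 is doubly bonded to N7, and N7 is doubly bonded to N6. C3 carries a methylene group that leads on to a methyl ester. C4 carries only a hydrogen. C3-C4 is a triple bond.

Now the changes. Two bonds form: C2-C3 and N6-C4. C2-N7 drops to a single bond. C3-C4 drops to a double bond. The product holds a ring of five atoms: C2, C3, C4, N6 and N7. The step drawn here, read from left to right, is a 1,3-dipolar cycloaddition of a diazo compound to an alkyne.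

The saddle point and the minima on both sides were optimised at B3LYP-D3(BJ)/def2-SVP, and every other level here is a single point on those geometries. At the saddle point the reacting atoms form a ring of five atoms. It is s-trans: the carbonyl group on C2 has its oxygen on the side of its bond to C2 away from the double bond C2-N7.

I have three questions. How high is the barrier at the level of the geometries? What do the other levels give? How far does each one stand from that starting value?

I fix the convention now: the level is B3LYP-D3(BJ)/def2-SVP in the gas phase and the energies are given in electronic energy, unless something else is named; a barrier is counted from the separated molecules. The calculation gives a barrier above the separated molecules, in electronic energy at B3LYP-D3(BJ)/def2-SVP in the gas phase that comes to 10.8 kcal/mol. Between the two ends of the step I find a reaction energy between the separate, relaxed molecules of the two sides, in electronic energy at B3LYP-D3(BJ)/def2-SVP in the gas phase that comes to -52.0 kcal/mol.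

I keep the basis set and swap the functional. This brings a barrier above the separated molecules, in electronic energy at PBE0-D3(BJ)/def2-SVP//B3LYP-D3(BJ)/def2-SVP in the gas phase that comes to 10.2 kcal/mol. For the two ends I now have a reaction energy between the separate, relaxed molecules of the two sides, in electronic energy at PBE0-D3(BJ)/def2-SVP//B3LYP-D3(BJ)/def2-SVP in the gas phase that comes to -60.7 kcal/mol. I check the shift: from B3LYP-D3(BJ)/def2-SVP to PBE0-D3(BJ)/def2-SVP//B3LYP-D3(BJ)/def2-SVP the barrier, counted from the separated molecules, moves by 0.6 kcal/mol, which counts as about the same; both barriers are in electronic energy in the gas phase.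

One level remains, and its basis set is a different one too. Here I read a barrier above the separated molecules, in electronic energy at M06-2X/6-31G(d)//B3LYP-D3(BJ)/def2-SVP in the gas phase that comes to 13.3 kcal/mol. The two ends now stand at a reaction energy between the separate, relaxed molecules of the two sides, in electronic energy at M06-2X/6-31G(d)//B3LYP-D3(BJ)/def2-SVP in the gas phase that comes to -56.5 kcal/mol. I check this shift as well: from B3LYP-D3(BJ)/def2-SVP to M06-2X/6-31G(d)//B3LYP-D3(BJ)/def2-SVP the barrier, counted from the separated molecules, rises by 2.5 kcal/mol; both barriers are in electronic energy in the gas phase.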